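In the ring of six reacting atoms of the step `C/[CH:7]=[CH:2]/[CH:9]=[CH2:4].O=C1C=CC(=O)[CH:5]=[C:8]1Br>>C[C@H:7]1[CH:2]=[CH:9][CH2:4][C@@:8]2(Br)C(=O)C=CC(=O)[C@@H:5]12`, which bonds are new and which are gone?

The step drawn here, read from left to right, is a Diels-Alder reaction.

The ring runs through C4, C9, C2, C7, C5 and C8: four of these atoms belong to the diene `[CH2:4]=[CH:9]/[CH:2]=[CH:7]/C` and two to the dienophile `O=C1C=CC(=O)[C:8](Br)=[CH:5]1`. In the diene, C7-C2 and C9-C4 are drawn as double bonds, joined by the single bond C9-C2; a methyl group stands on C7, and C4 is a methylene end. The dienophile is a six-membered ring with two carbonyl groups; C8-C5 is one of its carbon-carbon double bonds, with bromine on C8 and hydrogen on C5. The product `C[C@H:7]1[CH:2]=[CH:9][CH2:4][C@@:8]2(Br)C(=O)C=CC(=O)[C@@H:5]12` is a single molecule of two fused six-membered rings that share C8-C5. Two bonds form: C4-C8 and C7-C5. C2-C7 drops to a single bond, C4-C9 drops to a single bond, and C8-C5 drops to a single bond, while C9-C2 rises to a double bond. The transition state of this step is endo: the rest of the ring that holds C8 and C5 points towards C9 and C2. The product as drawn has a defined configuration at C7, C8 and C5.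

In this class two molecules become one; the level is B3LYP-D3(BJ)/def2-SVP in the gas phase, for geometries and harmonic frequencies too; a reaction energy here is the product side's energy less the reactant side's, taken between the separate, relaxed molecules of the two sides. For this step the calculation gives a reaction energy of -41.0 kcal/mol in electronic energy and of -35.9 kcal/mol with zero-point energy: its correction is +5.1 kcal/mol. Joining two molecules into one turns part of their free motion into vibrations; each vibration holds zero-point energy even at absolute zero, and the product side carries more of that energy. For the 22,029 computed steps of whatever class in which two molecules become one, the largest with 28 non-hydrogen atoms, +4.5 kcal/mol is the median correction, and from +3.4 kcal/mol to +5.6 kcal/mol lie four in five; a step of an unknown class can go by this: add 4.5 kcal/mol to its electronic reaction energy, give or take 1.1 kcal/mol. That margin comes from the classes counted, most of them cycloadditions, and holds less often outside them. Among 4,083 counted steps of this class the median correction is +5.1 kcal/mol; +3.6 kcal/mol to +5.6 kcal/mol holds four in five; this step's own correction lies inside that range. On a further step of the class the estimate of the reaction energy with zero-point energy is its electronic reaction energy plus 5.1 kcal/mol, give or take 1.5 kcal/mol (how far that range reaches from its median); such a margin covers the correction alone and says nothing of how accurate either reaction energy is. For this step the count of molecules alone leads to -36.5 kcal/mol, the calculation to -35.9 kcal/mol: a gap of 0.6 kcal/mol, inside the count's margin of 1.1 kcal/mol. The class's rule on this step: -41.0 kcal/mol plus 5.1 kcal/mol gives -35.9 kcal/mol, which is the computed value to the tenth; of the two the class's rule lands nearer.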